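Let us start with what the board shows. The ethyl case as drawn is `CC[C:1]([CH:8]=[CH2:3])=[CH2:7].CC/[CH:2]=[N:5]/C>>CC[C:1]1=[CH:8][CH2:3][C@@H:2](CC)[N:5](C)[CH2:7]1`, and the bromo case is `Br[C:1]([CH:8]=[CH2:3])=[CH2:7].CC/[CH:2]=[N:5]/C>>CC[C@H:2]1[CH2:3][CH:8]=[C:1](Br)[CH2:7][N:5]1C`. The imine `CC/[CH:2]=[N:5]/C` is the same in both. Two bonds form, C3-C2 and C7-N5, and the product ring holds six atoms. On the way, C2-N5, C1-C7 and C3-C8 each drop to a single bond, while C1-C8 rises to a double bond. The one change stands on C1: an ethyl group in one member, a bromine atom in the other. The new bonds end at C3 and C7, and C1 sits next to C7 and C8.

What would one expect from these structures alone? The forecaster reasoned that the diene would act as the electron donor towards the imine. It reasoned that C3-C2 would run ahead and would leave positive character around C1, but it was mistaken to single out C1, the middle carbon of an allyl unit whose charge would lie on C7 and C8. On that mistaken premise the forecaster thought that an ethyl group on C1 would feed electrons into that charge, and it also thought that the group would lift the diene's occupied frontier orbital. The forecaster argued that bromine would give back a little through its lone pairs, but that its inductive pull should make the diene a poorer donor. The forecaster concluded that the ethyl member would have the lower barrier, and it guessed a figure for the gap.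

The level is ωB97M-V/def2-TZVP//B3LYP-D3(BJ)/def2-SVP in the gas phase, the energies are given in electronic energy and a barrier is counted from the separated molecules, unless something else is named. On the order of the two members, the blind forecast that the ethyl member would have the lower barrier does not hold: the barrier in electronic energy above the separated molecules at ωB97M-V/def2-TZVP//B3LYP-D3(BJ)/def2-SVP in the gas phase for the bromo member, 23.5 kcal/mol, is lower than that for the ethyl member, 25.6 kcal/mol. The blind forecast of 1.5 kcal/mol for the gap by which the ethyl member would lie below the other, both barriers taken in electronic energy above the separated molecules at ωB97M-V/def2-TZVP//B3LYP-D3(BJ)/def2-SVP in the gas phase, came out 3.6 kcal/mol too large. The barrier in electronic energy above the separated molecules at ωB97M-V/def2-TZVP//B3LYP-D3(BJ)/def2-SVP in the gas phase of the ethyl member lies 2.1 kcal/mol above that of the bromo member.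

Now we go to the two transition states and take the bonds one at a time. By bond order is meant the Wiberg bond order in the IAO basis, at B3LYP-D3(BJ)/def2-SVP. The group stands on C1, and C7 is its neighbour. The bond to take up now is C7-N5. In the calculation, C7-N5 at the transition state of the ethyl member, 1.99 Å, is longer than that bond at the transition state of the bromo member, 1.89 Å. As for how far that bond has come, the share of its change in bond order that C7-N5 has made at the transition state of the bromo member, 50%, and that at the transition state of the ethyl member, 46%, are about the same.

Then we turn to the other new bond. The optimised structures give this for it: C3-C2 at the transition state of the ethyl member, 2.32 Å, is shorter than that bond at the transition state of the bromo member, 2.56 Å. Its bond order tells us that the share of its change in bond order that C3-C2 has made at the transition state of the ethyl member, 33%, is larger than that at the transition state of the bromo member, 23%. Within the bromo member, at the transition state of the bromo member, C7-N5 is further along than C3-C2. By these shares, the forecaster's guess that C3-C2 would run ahead does not hold in either member. Along the path as a whole, the transition state is early in both members.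

Where does the step end? Computed for the two products, the reaction energy in electronic energy between the separate, relaxed molecules of the two sides at ωB97M-V/def2-TZVP//B3LYP-D3(BJ)/def2-SVP in the gas phase for the ethyl member, -32.5 kcal/mol, is higher than that for the bromo member, -34.1 kcal/mol. We also write up the barriers from the method of the geometries: the barrier in electronic energy above the separated molecules at B3LYP-D3(BJ)/def2-SVP in the gas phase for the ethyl member, 19.6 kcal/mol, is higher than that for the bromo member, 17.6 kcal/mol.

Does the barrier go with the C7-N5 distance at the transition state in this pair?

In this pair the lower barrier in electronic energy above the separated molecules at ωB97M-V/def2-TZVP//B3LYP-D3(BJ)/def2-SVP in the gas phase goes with the shorter C7-N5 distance at the transition state.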